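`[C-:4]#[O+:8].[H]/N=[C:6](/C)[N:3]=[C:5]=[CH2:2]`

Let us write the bonds on the board before anything else. C4-C6 forms and C2-C4 forms; C6-N3 breaks. The two molecules are carbon monoxide, `[C-:4]#[O+:8]`, and the ketenimine `[H]/N=[C:6](/C)[N:3]=[C:5]=[CH2:2]`. In the ketenimine N3 is joined to the imine carbon C6 on one side and to C5 on the other, and C5 carries the methylene end C2. In the product `[H]/N=[C:6](/C)[C:4](=[O:8])[CH2:2][C:5]#[N:3]` the carbon C4 stands between C6 and C2, still bearing O8, while N3 is left bonded to C5 alone as a cyano group. Reading the drawings, C4-O8 drops to a double bond, C5-N3 rises to a triple bond, and C2-C5 drops to a single bond.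

At the saddle point five of the six labelled atoms form a ring. O8 hangs on C4 outside that ring, and the bond C4-O8 changes all the same.

Now we need an energy, and with it a convention: the level is B3LYP-D3(BJ)/def2-SVP in the gas phase and the energies are given in electronic energy, unless something else is named; a barrier is counted from the separated molecules. The saddle point and the minima on both sides were optimised at that level; each other level is a single point on those geometries.

What do we want to know? How high is the barrier at the geometry's own level? And what does going to each of the other two levels do to it?

We take the shifts before the barriers. For the same functional name without the added term, set against B3LYP-D3(BJ)/def2-SVP, B3LYP/def2-SVP//B3LYP-D3(BJ)/def2-SVP raises the barrier, counted from the separated molecules, by 4.6 kcal/mol, both in electronic energy in the gas phase. For the remaining level, set against B3LYP-D3(BJ)/def2-SVP, M06-2X/def2-TZVP//B3LYP-D3(BJ)/def2-SVP raises the barrier, counted from the separated molecules, by 6.4 kcal/mol, both in electronic energy in the gas phase.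

Then the barriers themselves, in that order of levels: the barrier in electronic energy above the separated molecules in the gas phase, always with the saddle point and the minima on both sides as optimised at B3LYP-D3(BJ)/def2-SVP, comes to 44.7 kcal/mol at B3LYP-D3(BJ)/def2-SVP, 49.3 kcal/mol at B3LYP/def2-SVP and 51.1 kcal/mol at M06-2X/def2-TZVP.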